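Let us write the reaction on the board and read what sits around the reacting atoms: `c1ncc2c(/C(=N/C[CH2:8]O)C=C(NC)C2=O)c1.C1([N:3](C(=O)c2c1cccc2)[O:7])=O>>N(C)C1=C/C(=N\C[CH:8]O)c2c(cncc2)C1=O.O=C1[N:3]([OH:7])C(=O)c2c1cccc2`. C8 carries a hydroxyl group and two hydrogens, and H8 is one of those hydrogens. The methylene group next to C8 joins the imine nitrogen of the side chain. On the other partner, O7 is the oxyl oxygen bonded to N3, and N3 stands between two carbonyl groups.

The drawing shows a hydrogen atom transfer to the phthalimide N-oxyl radical.

For this to happen, H8-O7 forms and C8-H8 breaks. What would we forecast from the drawing alone? The forecaster was given the drawings, the changing bonds, the method and the questions, and no number. The forecaster reasoned that the lone pair on the hydroxyl oxygen should stabilise the developing carbon radical and weaken the carbon-hydrogen bond. The forecaster thought the new oxygen-hydrogen bond fairly weak because delocalisation should stabilise the oxyl radical. It reasoned that this bond should be somewhat weaker than the carbon-hydrogen bond lost. The forecaster expected a slightly uphill step and a moderately late transition state. It reasoned that H8 should stand somewhat closer to O7 than to C8 there. The forecaster assumed oxygen-hydrogen bonds to be inherently shorter. The forecaster judged the electronic barrier from this slightly uphill character.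

How long are the two bonds at the saddle point? The optimised structure has 1.25 Å for H8-O7 and 1.32 Å for C8-H8 at the saddle point. For comparison, the calculation gives a C8-H8 distance of 1.09 Å at the path's reactant end and an H8-O7 distance of 0.99 Å at the path's product end. The blind forecast of 1.32 Å for C8-H8 at the saddle proved right to the printed digit. At O7, the guess of 1.19 Å for H8-O7 proved 0.06 Å too short. And what of the neighbouring bond, N3-O7? We find N3-O7 of length 1.25 Å at the reactant end of the path, an N3-O7 distance of 1.32 Å at the transition state and an N3-O7 distance of 1.36 Å at the end of the path.

Now we can ask about energies. Gas-phase electronic energy is meant, counted from the two partners' complex. The source of energies and structures is a neural network potential named OrbMol v2. The potential mimics ωB97M-V/def2-TZVPD. A small network taught on related steps at the potential's target DFT level corrected each electronic energy. How high is the climb? The computation shows a 22.5 kcal/mol barrier. On the climb itself, the blind forecast of 15.0 kcal/mol for the barrier lay 7.5 kcal/mol too low. And where does the step come out? We are left with a reaction energy of 12.9 kcal/mol between the path's two minima, with the products together as one complex. One arrangement and conformer of the partners was followed, and a lower one is not ruled out. The electronic energies include no zero-point energy, while a hydrogen moves in this step.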